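Two bonds to make and two to break in `C[CH2:6][OH:1].C[C:7](C)=[N:5]c1ccccc1Cl>>C[CH:6]=[O:1].C[CH:7](C)[NH:5]c1ccccc1Cl`: H6-C7 and H1-N5 form, H6-C6 and O1-H1 break. The step drawn here, read from left to right, is an uncatalysed transfer of two hydrogens from an alcohol to an imine. Ethanol is the alcohol: C6 carries a methyl group, O1, H6 and one further hydrogen, and O1 carries H1. In the imine, C7 carries two methyl groups and a double bond to N5, and N5 carries a benzene ring with a chlorine on the ring carbon adjacent to the one bonded to N5. Neither C7 nor N5 bears a hydrogen at the start. The two hydrogens leave neighbouring atoms, C6 and O1, and arrive on neighbouring atoms, C7 and N5. C6-O1 rises to a double bond, which gives acetaldehyde, its C6 bearing the methyl group and the one remaining hydrogen. C7-N5 drops to a single bond, which gives the secondary amine: C7 now bears the former H6 beside its two methyl groups, and N5 bears the former H1 beside the chlorinated ring. Barriers from the separated molecules, in electronic energy, in the gas phase, on geometries optimised at B3LYP-D3(BJ)/def2-SVP. This step's barrier reads 30.1 kcal/mol at M06-2X/def2-TZVP and 29.6 kcal/mol at ωB97M-V/def2-TZVP, a move by -0.5 kcal/mol. The 188 steps of its class computed alike show -0.1 kcal/mol in the median for that change, eight of ten between -0.7 kcal/mol and +0.3 kcal/mol: this step lies inside that span. In the median the class hardly moves, by -0.1 kcal/mol: what matters is the allowance; take the barrier at M06-2X/def2-TZVP of a next step computed alike and add the median of its class; the barrier at ωB97M-V/def2-TZVP should lie within 0.6 kcal/mol of that: no fewer than eight of ten counted steps lay within the allowance. With no median added, this step's two barriers, 30.1 kcal/mol and 29.6 kcal/mol, are 0.5 kcal/mol apart; the class's median added gives a sum of 30.0 kcal/mol, 0.4 kcal/mol away: within the allowance. This step is itself among the 188 steps counted.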